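`N/[C:8]([C:2](O)=[O:4])=[CH:3]\O`

Student: What does it do to the barrier of this ring closure if the hydrogen on C3 is replaced by a methyl group?

Tutor: Look at the structures as drawn. In `N/[C:8]([C:2](O)=[O:4])=[CH:3]\O` the acid group hangs on C8, and C8 also carries the amino group. C3 is the other end of the enol double bond and bears a hydroxyl group and a hydrogen. In `C/[C:3](O)=[C:8](/N)[C:2](O)=[O:4]` that hydrogen is a methyl group, and nothing else is changed. The reaction is `N/[C:8]([C:2](O)=[O:4])=[CH:3]\O>>N[C:8]1=[C:2](O)[O:4][CH:3]1O`: the bond C3-O4 forms, and a ring of four atoms closes. The varied group sits directly on an atom that gains a bond.

From the structures alone, the forecaster reasoned that a methyl group on the double bond should steady the open enol. It reasoned further that C3 would have to turn from a flat carbon into a ring carbon with four neighbours, and that the methyl group would have to bend aside while the oxygen closes in. The forecaster expected a tight ring to tolerate a second substituent on the closing carbon poorly. With hydrogen, C3 should stay easy to approach, and the hydrogen member was expected to have the easier climb.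

Now the energies, with their convention: barriers are counted from the minimum at the reactant end of the path; unless something else is named they are given in electronic energy, in the gas phase, at ωB97M-V/def2-TZVP//B3LYP-D3(BJ)/def2-SVP. For the two barriers the calculation gives that the barrier in electronic energy above the minimum at the reactant end of the path at ωB97M-V/def2-TZVP//B3LYP-D3(BJ)/def2-SVP in the gas phase of the methyl member and that of the hydrogen member lie 0.4 kcal/mol apart, which counts as about the same. On the two barriers side by side: the blind forecast that the hydrogen member would have the lower barrier does not hold: the barrier in electronic energy above the minimum at the reactant end of the path at ωB97M-V/def2-TZVP//B3LYP-D3(BJ)/def2-SVP in the gas phase for the hydrogen member, 52.0 kcal/mol, and that for the methyl member, 51.6 kcal/mol, are about the same.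

Next, the bond at the substituted carbon. A word on the scale: the bond orders are of Wiberg's kind, in the IAO basis, at B3LYP-D3(BJ)/def2-SVP. At the saddle points the calculation finds that the share of its change in bond order that C3-O4 has made at the transition state of the hydrogen member, 59%, is larger than that at the transition state of the methyl member, 53%. As for the place on the path, the transition state is central in both members. Where the step ends is the remaining question, and there the calculation gives that the reaction energy in electronic energy between the minima at the two ends of the path at ωB97M-V/def2-TZVP//B3LYP-D3(BJ)/def2-SVP in the gas phase for the hydrogen member, 45.1 kcal/mol, and that for the methyl member, 44.4 kcal/mol, are about the same.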